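`Cl[C:6]1=[CH:1]C[CH:7]=[CH:9]1.NC(=O)[CH:2]=[CH2:8]`

Let us start at the board with the bonds. C1-C8 forms and C7-C2 forms; these are the two new bonds between the chlorinated ring `Cl[C:6]1=[CH:1]C[CH:7]=[CH:9]1` and the amide `NC(=O)[CH:2]=[CH2:8]`. Within the ring partner, C1-C6 drops to a single bond and C9-C7 drops to a single bond, while C6-C9 rises to a double bond. In the amide partner, C8-C2 drops to a single bond. C6 carries the chlorine, and C2 carries the amide group. What we draw on the right is the bicyclic `NC(=O)[C@@H:2]1[C@H:7]2C[C@H:1]([C:6](Cl)=[CH:9]2)[CH2:8]1`, with the chlorine still on C6.

At the saddle point the reacting atoms form a ring of six atoms, the arrangement is endo, and the amide's carbonyl group is s-cis to the reacting C8-C2 double bond. The saddle point and the minima on both sides were optimised at B3LYP-D3(BJ)/def2-SVP in the gas phase; every other level we write up is a single point on those geometries.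

Now we need an energy, and we fix our convention once: what follows is electronic energy at B3LYP-D3(BJ)/def2-SVP in the gas phase wherever nothing else is named, with each barrier counted from the separated molecules.

What do we want to know? How high is the barrier at the geometry's own level? What does each of the other levels do to that number? And what is the part of the dispersion term?

We take the dispersion term as our starting entry: at B3LYP-D3(BJ)/def2-SVP, in electronic energy, the D3(BJ) dispersion term lowers the barrier, counted from the separated molecules, by 10.1 kcal/mol.

Then we keep the name of the method and change the basis set: set against B3LYP-D3(BJ)/def2-SVP, B3LYP-D3(BJ)/def2-TZVP//B3LYP-D3(BJ)/def2-SVP raises the barrier, counted from the separated molecules, by 4.1 kcal/mol, both in electronic energy in the gas phase. Next on the board is another method with that basis set: set against B3LYP-D3(BJ)/def2-SVP, M06-2X/def2-TZVP//B3LYP-D3(BJ)/def2-SVP raises the barrier, counted from the separated molecules, by 5.1 kcal/mol, both in electronic energy in the gas phase. A third method comes beside it: set against B3LYP-D3(BJ)/def2-SVP, ωB97M-V/def2-TZVP//B3LYP-D3(BJ)/def2-SVP raises the barrier, counted from the separated molecules, by 5.7 kcal/mol, both in electronic energy in the gas phase. The remaining entry goes back to the basis set of the geometry: set against B3LYP-D3(BJ)/def2-SVP, ωB97X-D/def2-SVP//B3LYP-D3(BJ)/def2-SVP raises the barrier, counted from the separated molecules, by 4.1 kcal/mol, both in electronic energy in the gas phase.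

With the shifts written down, we fill in the column of barriers themselves, and we find that on the geometries optimised at B3LYP-D3(BJ)/def2-SVP, the saddle point's and those of the minima on both sides, the barrier in electronic energy above the separated molecules in the gas phase comes to 7.1 kcal/mol at B3LYP-D3(BJ)/def2-SVP, 17.2 kcal/mol at B3LYP/def2-SVP, 11.3 kcal/mol at B3LYP-D3(BJ)/def2-TZVP, 12.2 kcal/mol at M06-2X/def2-TZVP, 12.8 kcal/mol at ωB97M-V/def2-TZVP and 11.3 kcal/mol at ωB97X-D/def2-SVP.

The other column is the reaction energy, from the two separate reactants to the bicyclic product. For the geometry's own level we write a reaction energy in electronic energy between the separate, relaxed molecules of the two sides at B3LYP-D3(BJ)/def2-SVP in the gas phase that comes to -29.3 kcal/mol. With the dispersion term left out we have a reaction energy in electronic energy between the separate, relaxed molecules of the two sides at B3LYP/def2-SVP//B3LYP-D3(BJ)/def2-SVP in the gas phase that comes to -19.7 kcal/mol. The next line of the board holds a reaction energy in electronic energy between the separate, relaxed molecules of the two sides at B3LYP-D3(BJ)/def2-TZVP//B3LYP-D3(BJ)/def2-SVP in the gas phase that comes to -22.0 kcal/mol. Under it we put a reaction energy in electronic energy between the separate, relaxed molecules of the two sides at M06-2X/def2-TZVP//B3LYP-D3(BJ)/def2-SVP in the gas phase that comes to -28.3 kcal/mol. Then comes a reaction energy in electronic energy between the separate, relaxed molecules of the two sides at ωB97M-V/def2-TZVP//B3LYP-D3(BJ)/def2-SVP in the gas phase that comes to -30.8 kcal/mol. The final line holds a reaction energy in electronic energy between the separate, relaxed molecules of the two sides at ωB97X-D/def2-SVP//B3LYP-D3(BJ)/def2-SVP in the gas phase that comes to -35.9 kcal/mol.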